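`N#CC[C:5](CC#N)=[S+:3][O-:2].C[C:1]#[C:9]Br>>C[C:1]1=[C:9](Br)[C:5](CC#N)(CC#N)[S:3][O:2]1`

`C1CC1[C:5](C1CC1)=[S+:3][O-:2].C[C:1]#[C:9]Br>>C[C:1]1=[C:9](Br)[C:5](C2CC2)(C2CC2)[S:3][O:2]1`

Read from left to right, both reactions drawn here are of one class: each is a 1,3-dipolar cycloaddition of a sulfine (a thiocarbonyl oxide) to an alkyne.

The cyanomethyl member and the cyclopropyl member share their reacting core and their alkyne. Each sulfine has a carbon-sulfur double bond, C5-S3, with an oxygen atom, O2, attached to the sulfur; S3 is drawn with a formal positive charge and O2 with a formal negative one. The alkyne is one and the same molecule in both reactions: its triple bond, C1-C9, has a methyl group on C1 and a bromine atom on C9. Two bonds form in each reaction, C5-C9 and O2-C1, and the drawing shows no bond breaking. C5-S3 drops to a single bond, and C1-C9 drops to a double bond. The one change between the members lies on C5. The cyanomethyl member has two cyanomethyl groups there, each a methylene unit bearing a cyano group; the cyclopropyl member has two cyclopropyl groups there, each attached through a ring carbon. These groups stand directly on an atom that gains a bond. Each product is an uncharged five-membered ring, running C1, C9, C5, S3, O2 and back to C1, with the methyl group on C1, the bromine atom on C9 and both varied groups on C5.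

Two barriers that lie 1.0 kcal/mol or less apart count as too close to call; all barriers here are electronic energies from one level, B3LYP-D3(BJ)/def2-SVP; both members' barriers are counted from the separated molecules; both media use one set of geometries, optimised in the gas phase.

For the cyanomethyl member the barrier in the gas phase is 10.3 kcal/mol, for the cyclopropyl member it is 13.2 kcal/mol; the cyanomethyl member's is the lower by 2.9 kcal/mol.

The cyanomethyl member's barrier stands at 14.0 kcal/mol and the cyclopropyl member's at 16.8 kcal/mol in a conductor-like polarizable continuum model of acetonitrile: the two lie 2.8 kcal/mol apart, and the cyanomethyl member has the lower barrier.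

Going from the gas phase to the conductor-like model of acetonitrile, the barrier of the cyanomethyl member moves by +3.7 kcal/mol, that of the cyclopropyl member by +3.6 kcal/mol; with its sign, as the cyclopropyl member's barrier less the cyanomethyl member's, the gap reads +2.9 kcal/mol and then +2.8 kcal/mol: a move of 0.1 kcal/mol.

Among 562 counted pairs that 457 reactions of the class form, a gap moves by 0.4 kcal/mol in the median where a barrier moves by 3.0 kcal/mol (sizes alone), and by 1.0 kcal/mol or less in eight pairs of ten; of the 276 pairs whose gap is called in the gas phase, the order in the conductor-like model of acetonitrile is the same in 221, the reverse in 1 and too close to call in 54; the count takes in this pair too.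

As for a further pair of this class, carry the gap over from the gas phase to the conductor-like model of acetonitrile unchanged and allow 1.0 kcal/mol, which covers eight cases of ten; the barriers themselves move at least twice as far: 3.0 kcal/mol in the median against 0.4 kcal/mol; the 1.0 kcal/mol comes from the spread of the gaps' moves and says nothing of the error of the continuum model.

Worked on this pair: a move of 0.1 kcal/mol, within the allowance of 1.0 kcal/mol; the cyanomethyl member has the lower barrier in the gas phase and in the conductor-like model of acetonitrile alike: the order holds.

How often such an estimate holds was counted on some computed cases of the class; for further cases it may hold less often.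

A basis as small as def2-SVP describes oxidised sulfur poorly. The gas-phase barriers are better taken from ωB97M-V/def2-TZVP, which on the same geometries gives 20.9 kcal/mol for the cyanomethyl member and 22.6 kcal/mol for the cyclopropyl member.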